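In `COC(OC)[C-:5]([C:4](C)=[CH2:1])[N+:9](C)=[CH2:2]>>COC(OC)[C:5]1=[C:4](C)[CH2:1][CH2:2][N:9]1C` the one bond to make is C2-C1, and no bond has to be broken outright. The rest is a reshuffling between neighbours: N9-C2 drops to a single bond, C4-C1 drops to a single bond, and C5-C4 rises to a double bond. The step drawn here, read from left to right, is a 1,5-electrocyclisation of a C-vinyl azomethine ylide. On the left, C5 carries the formal negative charge and N9 the formal positive charge. C5 also bears the dimethoxymethyl group, while C4 and N9 each bear a methyl group. On the right both charges are gone and the molecule is neutral. C1 and C2 are the two methylene ends of a chain of five atoms running through C4, C5 and N9, so joining them closes a five-membered ring.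

Anyone planning this ring closure has two plain questions. How high is the barrier to making C2-C1? And how much does that figure depend on the level of theory chosen? The saddle point and the minima on both sides were optimised at B3LYP-D3(BJ)/def2-SVP in gas phase, and every other level here is a single point on those structures. What follows is electronic energy at B3LYP-D3(BJ)/def2-SVP in the gas phase, with each barrier counted from the reactant at its lowest located minimum, wherever nothing else is named.

The starting figure for closing the ring is a 7.5 kcal/mol barrier above the reactant at its lowest located minimum, in electronic energy at B3LYP-D3(BJ)/def2-SVP in the gas phase. For this ring closure, the next single point gives a 7.5 kcal/mol barrier above the reactant at its lowest located minimum, in electronic energy at B3LYP/6-31G(d)//B3LYP-D3(BJ)/def2-SVP in the gas phase. The calculation then returns an 8.5 kcal/mol barrier above the reactant at its lowest located minimum, in electronic energy at M06-2X/def2-TZVP//B3LYP-D3(BJ)/def2-SVP in the gas phase. Two further single points use one functional with two basis sets: the first gives an 8.1 kcal/mol barrier above the reactant at its lowest located minimum, in electronic energy at ωB97X-D/6-311+G(d,p)//B3LYP-D3(BJ)/def2-SVP in the gas phase. The second gives an 8.0 kcal/mol barrier above the reactant at its lowest located minimum, in electronic energy at ωB97X-D/def2-TZVP//B3LYP-D3(BJ)/def2-SVP in the gas phase.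

Now the energy of the whole step, from the open reactant to the ring. Closing the ring comes with a -43.6 kcal/mol reaction energy between the reactant and the product, each at its lowest located minimum, in electronic energy at B3LYP-D3(BJ)/def2-SVP in the gas phase. The next single point gives a -46.2 kcal/mol reaction energy between the reactant and the product, each at its lowest located minimum, in electronic energy at B3LYP/6-31G(d)//B3LYP-D3(BJ)/def2-SVP in the gas phase. For the third level the calculation has a -46.2 kcal/mol reaction energy between the reactant and the product, each at its lowest located minimum, in electronic energy at M06-2X/def2-TZVP//B3LYP-D3(BJ)/def2-SVP in the gas phase. The pair with the shared functional gives a -49.3 kcal/mol reaction energy between the reactant and the product, each at its lowest located minimum, in electronic energy at ωB97X-D/6-311+G(d,p)//B3LYP-D3(BJ)/def2-SVP in the gas phase. Its partner gives a -49.1 kcal/mol reaction energy between the reactant and the product, each at its lowest located minimum, in electronic energy at ωB97X-D/def2-TZVP//B3LYP-D3(BJ)/def2-SVP in the gas phase.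

How far does the barrier stand from its value at the level of the geometry? From B3LYP-D3(BJ)/def2-SVP to B3LYP/6-31G(d)//B3LYP-D3(BJ)/def2-SVP the barrier, counted from the reactant at its lowest located minimum, moves by 0.0 kcal/mol: the two values count as about the same; both barriers are in electronic energy in the gas phase. Turning to the pair that shares a functional, from B3LYP-D3(BJ)/def2-SVP to ωB97X-D/6-311+G(d,p)//B3LYP-D3(BJ)/def2-SVP the barrier, counted from the reactant at its lowest located minimum, moves by 0.6 kcal/mol: the two values count as about the same; both barriers are in electronic energy in the gas phase. For the final level in the series, from B3LYP-D3(BJ)/def2-SVP to ωB97X-D/def2-TZVP//B3LYP-D3(BJ)/def2-SVP the barrier, counted from the reactant at its lowest located minimum, moves by 0.5 kcal/mol: the two values count as about the same; both barriers are in electronic energy in the gas phase.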